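`CC(C)C[C:1]1=[CH:5][C@@H:7](C)[C:6](=[O:4])[CH2:8]1`

The carbonyl carbon C6 of the reactant has two carbon neighbours: C7, which bears one hydrogen and a methyl group, and the methylene carbon C8. The labelled reaction is `CC(C)C[C:1]1=[CH:5][C@@H:7](C)[C:6](=[O:4])[CH2:8]1>>CC(C)C[C:1](/[CH:5]=[CH:7]/C)=[CH2:8].[C-:6]#[O+:4]`. The step drawn here, read from left to right, is a cheletropic loss of carbon monoxide from a cyclic ketone to a diene. The reactant is a five-membered ring that holds one ketone group and one carbon-carbon double bond. C1 carries an isobutyl group and no hydrogen; it is joined to C8 by a single bond and to C5 by the double bond. C5 bears one hydrogen and is joined to C7, which is a stereocentre of defined configuration as drawn. The product side holds two molecules. One is an open-chain diene, in which C8 is a methylene end on C1 and the double bond between C5 and C7 is drawn trans. The other is carbon monoxide, made up of C6 and O4. Two bonds break, C7-C6 and C8-C6, and these are the two bonds from C6 to carbon. C7-C5 rises to a double bond, C1-C8 rises to a double bond, and C5-C1 drops to a single bond. C6-O4 rises to a triple bond. The stereocentre is gone in the diene, where C7 carries one hydrogen and the methyl group. All energies are electronic energies in the gas phase; both levels are run on one set of geometries, from B3LYP-D3(BJ)/def2-SVP; by reaction energy is meant the difference between the separate, relaxed molecules of the two sides. The reaction energy of this step is 28.7 kcal/mol at B3LYP-D3(BJ)/def2-SVP, 22.3 kcal/mol at B3LYP-D3(BJ)/def2-TZVP; that is a shift of -6.4 kcal/mol. In this class, with 454 steps counted, the shift has a median of -6.3 kcal/mol, eight of ten from -6.9 kcal/mol to -5.6 kcal/mol; among those counted, this step lies inside that span. For a further step in this class, take 6.3 kcal/mol off its reaction energy at B3LYP-D3(BJ)/def2-SVP to estimate the one at B3LYP-D3(BJ)/def2-TZVP, with a margin of 0.7 kcal/mol, as far as that span reaches from the median; what the margin covers is the shift's spread among the counted steps, not the error of either level. Applied to this step, the rule turns 28.7 kcal/mol into 22.4 kcal/mol (less 6.3 kcal/mol); at B3LYP-D3(BJ)/def2-TZVP the calculation gives 22.3 kcal/mol; the two values lie 0.1 kcal/mol apart, inside the margin.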